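How far along its path does the saddle point of this ring closure lie, and does this step go with its class?

Start at the reactant end of the path, before any bond has started to change, and read the step as drawn: `COC(=O)c1cs[c:2]([N:3]=[N+:1]=[N-:4])[n:5]1>>COC(=O)c1cs[c:2]2[n:3][n:1][n:4][n:5]12`. As drawn, from left to right, this step is an azide-tetrazole ring closure.

Take the left side atom by atom. The reactant holds one five-membered ring, a thiazole, made of three carbons, one sulfur and one nitrogen. C2 stands between the ring sulfur and the ring nitrogen, N5, and it carries the azide group. That group is a chain of three nitrogens: N3 is bonded to C2, N1 is the central atom with the formal positive charge, and N4 is the terminal atom with the formal negative charge. N3 is drawn with a double bond to N1, and N1 with a double bond to N4.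

Now look at what surrounds N5. It is bonded to two ring atoms, C2 and the carbon that carries the methyl ester group, and it bears no substituent of its own. The ester-bearing carbon is therefore the direct neighbour of N5, while the sulfur is the direct neighbour of C2. The remaining ring carbon, which carries a hydrogen, links the ester-bearing carbon to the sulfur.

The two atoms that have to meet are N4 and N5. In the reactant they are linked through N1, N3 and C2, four bonds in all. On the right side of the reaction, N5-N4 is the new bond, and no bond breaks as drawn.

The product has two five-membered rings, the thiazole and a tetrazole, fused along a shared bond. That shared bond is C2-N5, and the tetrazole ring consists of C2, N3, N1, N4 and N5. Written with alternating bonds in the product, C2-N3, a single bond in the reactant, gains double-bond character, and C2-N5 and N3-N1 each drop to a single bond. N5 is now bonded to three ring atoms: C2, N4 and the ester-bearing carbon. The product carries no formal charges. The methyl ester group and the sulfur keep their bonds as drawn from one side of the reaction to the other.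

A bond's progress is the share made of its change in Wiberg bond order from end to end of the path; the energies, electronic, in the gas phase, at B3LYP-D3(BJ)/def2-SVP, count from the minimum at the reactant end of the path. The step has a barrier of 24.8 kcal/mol and a reaction energy of +8.0 kcal/mol. The saddle point in numbers: N5-N4 1.93 Å (bond order 0.49). The forming bond has come 40% of its way at the saddle point; the 382 steps of its class computed alike show a median of 36%, eight of ten between 23% and 39%: this step lies at the upper edge of that span, within a point of its end. These steps split at their median reaction energy, +0.9 kcal/mol: the half with the lower reaction energies has its saddle points at a median of 25%, the other half at 38%: in this class the bonds have come less far at the saddle points of the steps with the lower reaction energies; this step is of the half with the higher reaction energies. Three classes computed alike, in the order of their median reaction energies, each with that median and with the median of how far the bonds have come at its saddle points: 166 steps of the kind a 1,3-dipolar cycloaddition of a nitrile ylide to an alkene: -61.9 kcal/mol, 23%; 68 steps of the kind a [2+2] cycloaddition of two ketenes to a cyclobutane-1,3-dione: -27.8 kcal/mol, 39%; this step's own class, 382 steps: +0.9 kcal/mol, 36%. A next step of this step's class has 13 points to allow for around the class's median: eight of ten or more of its steps keep within that; less far the lower that next step's reaction energy. At the more reliable ωB97M-V/def2-TZVP the median reaction energy for this step's class would be about -5 kcal/mol in place of +0.9 kcal/mol, so over half of the steps counted for it are downhill, not uphill. At ωB97M-V/def2-TZVP the median reaction energy for the 1,3-dipolar cycloaddition of a nitrile ylide to an alkene would be about -70 kcal/mol in place of -61.9 kcal/mol.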